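Notes to self on this fork: one nitrone, one alkyne, two ways to join them. The nitrone is `c1ccc([N+:8](=[CH2:3])[O-:1])cc1`. Its carbon C3 is a methylene end, with two hydrogens and a double bond to N8. N8 carries the formal plus charge, the phenyl ring and O1, and O1 carries the formal minus charge. The alkyne is `CO[C:6]#[C:7]C`. C6 bears the methoxy group, C7 bears the methyl group, and the triple bond runs between them.

Each end of the nitrone, C3 and O1, has to find one alkyne carbon, and there are two ways to pair them. One way, drawn out: `c1ccc([N+:8](=[CH2:3])[O-:1])cc1.CO[C:6]#[C:7]C>>CO[C:6]1=[C:7](C)[O:1][N:8](c2ccccc2)[CH2:3]1`. Here C3-C6 forms and O1-C7 forms. The methoxy-bearing carbon ends up bonded to the carbon C3, in `COC1=C(C)ON(c2ccccc2)C1`. The other way: `c1ccc([N+:8](=[CH2:3])[O-:1])cc1.CO[C:6]#[C:7]C>>CO[C:6]1=[C:7](C)[CH2:3][N:8](c2ccccc2)[O:1]1`. Here C3-C7 forms and O1-C6 forms. The methoxy-bearing carbon ends up bonded to O1, in `CO[C:6]1=[C:7](C)[CH2:3][N:8](c2ccccc2)[O:1]1`. In that ring C6 holds two oxygens, the methoxy oxygen and O1. Both products are five-membered rings containing O1, N8, C3, C6 and C7. In both, C3-N8 drops to a single bond and C6-C7 is drawn as a double bond.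

What would one guess from the drawings alone? The forecaster reasoned that the phenyl group on nitrogen would draw density out of the dipole and lower its empty orbital. It reasoned that the methoxy group would push density onto C7 and leave C6 electron-poor. The forecaster thought that the filled orbital of the alkyne would meet the empty orbital of the nitrone, and that the largest lobe of that orbital would sit on C3. It reasoned that bond formation should begin between C3 and C7, with O1 closing onto C6. The methoxy oxygen was thought to stabilize positive character developing on C6. The forecaster argued that the other pairing would be mismatched at both new bonds and would need a tighter transition state. The forecaster expected that the methoxy-bearing carbon at oxygen path would have the lower barrier.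

The level is ωB97M-V/def2-TZVP//B3LYP-D3(BJ)/def2-SVP in the gas phase, the energies are given in electronic energy and a barrier is counted from the separated molecules, unless something else is named. On the barriers: the blind forecast that the methoxy-bearing carbon at oxygen path would have the lower barrier does not hold: the barrier in electronic energy above the separated molecules at ωB97M-V/def2-TZVP//B3LYP-D3(BJ)/def2-SVP in the gas phase on the methoxy-bearing carbon at carbon path, 10.4 kcal/mol, and that on the methoxy-bearing carbon at oxygen path, 9.8 kcal/mol, are about the same. Now the gap between them: the barrier in electronic energy above the separated molecules at ωB97M-V/def2-TZVP//B3LYP-D3(BJ)/def2-SVP in the gas phase of the methoxy-bearing carbon at oxygen path and that of the methoxy-bearing carbon at carbon path lie 0.6 kcal/mol apart, which counts as about the same. The methoxy-bearing carbon at oxygen path and the methoxy-bearing carbon at carbon path lie too close to name a winner.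

Next, the saddle points. On each path the reacting atoms form a ring of five atoms at the transition state. By bond order is meant the Wiberg bond order in the IAO basis, by charge the IAO charge, at B3LYP-D3(BJ)/def2-SVP. The transition state is early in both paths. The two paths are about the same in the mean share of their change in bond order that the two forming bonds have made, the charge on C3 and the synchronicity, all at the transition state.

The charges on the remaining reacting atoms still need a look. The two alkyne carbons carry 0.08 e on C6 at the transition state of the methoxy-bearing carbon at carbon path and -0.08 e on C7. On the other path the same pair carries 0.17 e on C6 at the transition state of the methoxy-bearing carbon at oxygen path and -0.16 e on C7. Over on the nitrone side, the charge on O1 at the transition state of the methoxy-bearing carbon at carbon path, -0.46 e, is more positive than that at the transition state of the methoxy-bearing carbon at oxygen path, -0.50 e.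

Now the two ring products. For those, the reaction energy in electronic energy between the separate, relaxed molecules of the two sides at ωB97M-V/def2-TZVP//B3LYP-D3(BJ)/def2-SVP in the gas phase on the methoxy-bearing carbon at oxygen path, -62.9 kcal/mol, is lower than that on the methoxy-bearing carbon at carbon path, -58.0 kcal/mol. One more check on the barriers, from the geometry's own level: the barrier in electronic energy above the separated molecules at B3LYP-D3(BJ)/def2-SVP in the gas phase on the methoxy-bearing carbon at carbon path, 5.3 kcal/mol, and that on the methoxy-bearing carbon at oxygen path, 4.5 kcal/mol, are about the same.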